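What barrier, what lengths of the forming bonds and what kind of transition state belong to the step `CO[c:9]1[cH:1][cH:6]o[cH:7]1.C/[N:4]=[CH:3]/C1OCCO1>>CO[C:9]1=[CH:1][C@H:6]2O[C@@H:7]1[N:4](C)[C@H:3]2C1OCCO1`?

The forecaster's first thought on seeing the structures was that the five-membered oxygen ring would be a reluctant diene, and that it would have to give up its ring stabilisation in the transition state. The step drawn here, read from left to right, is a hetero-Diels-Alder reaction of a diene with a heterodienophile. Partner A is `CO[c:9]1[cH:1][cH:6]o[cH:7]1`, which bears C1, C6, C7 and C9, and partner B is `C/[N:4]=[CH:3]/C1OCCO1`, which bears C3 and N4.

The labels can be read straight off the drawing. C6 and C7 are the two ring carbons bonded to the ring oxygen, and C1 and C9 lie between them. The methoxy group stands on C9, the dioxolane ring on C3 and the methyl group on N4. Two bonds form, C6-C3 and C7-N4, and the ring oxygen ends up as a one-atom bridge. C1-C9 gains double-bond character, C6-C1 and C9-C7 drop to single bonds, and C3-N4 drops to a single bond. The transition state in question is the endo one, and its reacting atoms form a ring of six atoms.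

The forecaster judged partner B to be a weak dienophile. It reasoned that the methyl group on N4 would pull nothing from the carbon-nitrogen double bond, and that the acetal carbon on C3 would withdraw only mildly. The forecaster thought the methoxy group on C9 would push electron density mostly toward C7 and C1, while the new bond at C7 would go to the nucleophilic end of partner B. The forecaster concluded that the electronic match of the partners would be poor, and that the barrier should suffer from all of this. The forecaster expected C6-C3 to be the shorter bond at the transition state, since C6 would be the softer carbon and C3 the electrophilic one. It expected C7-N4 to be the longer of the two. The forecaster reasoned that the lost ring stabilisation and a weakly stabilised adduct would place the transition state near the middle of the path, with both bonds part-way formed.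

Now the energies. Unless the sentence names something else, read every energy as electronic energy at PBE0-D3(BJ)/def2-TZVP on geometries from B3LYP-D3(BJ)/def2-SVP in the gas phase and every barrier as measured from the separated molecules. For this step, with the saddle point and the minima on both sides kept as optimised at B3LYP-D3(BJ)/def2-SVP, the barrier in electronic energy above the separated molecules in the gas phase comes to 19.5 kcal/mol at B3LYP-D3(BJ)/def2-SVP, 19.4 kcal/mol at B3LYP-D3(BJ)/6-31G(d), 21.8 kcal/mol at M06-2X/6-311+G(d,p), 24.7 kcal/mol at M06-2X/def2-TZVP and 21.7 kcal/mol at PBE0-D3(BJ)/def2-TZVP. The blind forecast of 27.0 kcal/mol for the barrier in electronic energy above the separated molecules at PBE0-D3(BJ)/def2-TZVP//B3LYP-D3(BJ)/def2-SVP in the gas phase proved 5.3 kcal/mol too high.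

The price of reshaping the molecules comes next: the electronic distortion energy of partner B at B3LYP-D3(BJ)/def2-SVP in the gas phase, 18.9 kcal/mol, is smaller than that of partner A, 26.1 kcal/mol. Against this stands an electronic interaction energy of -25.4 kcal/mol between the two distorted partners at the transition state at B3LYP-D3(BJ)/def2-SVP in the gas phase. The overall step comes to a reaction energy of -11.1 kcal/mol at PBE0-D3(BJ)/def2-TZVP//B3LYP-D3(BJ)/def2-SVP in the gas phase, in electronic energy, between the separate, relaxed molecules of the two sides. The path runs in one stage.

The geometry of the saddle point settles the lengths. The optimised structure has C6-C3 measuring 1.97 Å at the transition state. The forecast of 2.15 Å for C6-C3 proved 0.18 Å too long. The new bond at N4 appears with C7-N4 measuring 2.14 Å. The forecast of 2.35 Å for C7-N4 proved 0.21 Å too long. The end of the path has C6-C3 measuring 1.57 Å at the product end of the path and C7-N4 measuring 1.48 Å.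

How far have the bonds come at the saddle point? By bond order is meant the Wiberg bond order in the IAO basis, by charge the IAO charge, at B3LYP-D3(BJ)/def2-SVP. Charge moves between the molecules: partner A has given up 0.20 e of charge at the transition state, and partner B has taken up 0.20 e of charge at the transition state. The bonds of the old ring show a C1-C9 bond order of 1.49 at the transition state, a C6-C1 bond order of 1.22 and a C9-C7 bond order of 1.23, and the imine bond shows a C3-N4 bond order of 1.39. For the new bonds, the bond order of C6-C3 at the transition state, 0.52, is larger than that of C7-N4, 0.38. C6-C3 has made 55% of its change in bond order at the transition state, and C7-N4 has made 39% of its change in bond order. The step has a synchronicity of 0.83 at the transition state, and the two forming bonds have made 47% of their change in bond order on average at the transition state. The blind forecast that the transition state would be central holds: the transition state is central.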